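`CCO/[CH:2]=[CH:6]/[O:3][CH2:5]/[CH:7]=[CH:4]/C`

Student: In this rearrangement of an allyl vinyl ether, what happens to the bonds along the way, and how high is the hill?

Tutor: Begin with the bonds that have to be made and broken. C2-C4 forms, and O3-C5 breaks. Here is the whole change with its labels: `CCO/[CH:2]=[CH:6]/[O:3][CH2:5]/[CH:7]=[CH:4]/C>>CCO[C@@H:2]([C@H:4](C)[CH:7]=[CH2:5])[CH:6]=[O:3]`. Now read the reactant, `CCO/[CH:2]=[CH:6]/[O:3][CH2:5]/[CH:7]=[CH:4]/C`, atom by atom. C2 bears the ethoxy group and is doubly bonded to C6. C6 is bonded to O3, O3 to the methylene carbon C5, C5 to C7, and C7 is doubly bonded to C4, which bears a methyl group. That is a chain of six atoms, with C2 at one end and C4 at the other. When these two ends join, the reacting atoms form a ring of six atoms at the transition state, and the calculation finds it as a chair.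

The four bonds in between have to adjust as well. C6-O3 rises to a double bond, which gives the aldehyde of the product `[CH2:5]=[CH:7][C@@H:4](C)[C@@H:2]([CH:6]=[O:3])OCC`. C5-C7 rises to a double bond, the new vinyl group. C2-C6 drops to a single bond, and C7-C4 drops to a single bond.

The drawing leaves several things open. Do the making and the breaking go side by side, or does one of them run in front? Where on the way does the top of the hill lie? How high is it?

To follow the bonds we need a measure for them: the charges are IAO charges and the bond orders are of Wiberg's kind, in the IAO basis. We also need a convention for the energies: barriers are counted from the minimum at the reactant end of the path; unless something else is named they are given in electronic energy, in the gas phase, at B3LYP-D3(BJ)/def2-SVP.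

Let us walk the path from the reactant end. Look at the gap between the two chain ends, and at the ether bond at the methylene carbon. 3% into the stretch of the path in which the bonds change, the electronic energy at B3LYP-D3(BJ)/def2-SVP in the gas phase stands at 8.8 kcal/mol above the minimum at the reactant end of the path; C2-C4 is 2.69 Å long (bond order 0.04), O3-C5 is 1.49 Å long (0.87).

Next, keep your eye on the same two distances and go to the top of the hill. As to its place, the transition state comes at 41% of the stretch of the path in which the bonds change. There the calculation gives a barrier of 21.4 kcal/mol in electronic energy above the minimum at the reactant end of the path at B3LYP-D3(BJ)/def2-SVP in the gas phase. A single-point energy on the same geometry yields a barrier of 28.7 kcal/mol in electronic energy above the minimum at the reactant end of the path at ωB97M-V/def2-TZVP//B3LYP-D3(BJ)/def2-SVP in the gas phase.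

Now go on to the product end and look once again at the two chain ends and at the oxygen and its former methylene partner. 97% into the stretch of the path in which the bonds change, the electronic energy at B3LYP-D3(BJ)/def2-SVP in the gas phase stands at 1.0 kcal/mol below the minimum at the reactant end of the path; C2-C4 is 1.67 Å long (bond order 0.87), O3-C5 is 2.55 Å long (0.03).

That leaves your question about the sequence of making and breaking. Each of the two bonds has its own midpoint on the way, and these can be set side by side. O3-C5 is half changed at 33% of the stretch of the path in which the bonds change, while C2-C4 is half changed at 60% of that stretch. On the sequence as a whole, along the path C2-C4 lags behind O3-C5.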